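The question is how high the barrier of this step stands, and which of several numbers deserves that name.

In `[CH3:9][OH:6].C[C@H](c1ccccc1F)[CH:4]=[O:3]>>[CH2:9]=[O:6].C[C@H](c1ccccc1F)[CH2:4][OH:3]`, the aldehyde carbon C4 bears O3 and stands next to a carbon carrying a methyl group and a fluorinated phenyl ring, while the alcohol carbon C9 bears the hydroxyl oxygen O6. H9 moves from C9 to C4, and H6 moves from O6 to O3. The bonds H9-C4 and H6-O3 form, and H9-C9 and O6-H6 break. C9-O6 rises to a double bond, and C4-O3 drops to a single bond.

The step drawn here, read from left to right, is an uncatalysed transfer of two hydrogens from an alcohol to a carbonyl group.

The forecaster pictured H9 moving as a hydride and H6 as a proton. It reasoned that the transition state would have to break a strong carbon-hydrogen bond and build charge separation. It thought the cyclic arrangement would bend the path of H9 away from a straight line. It judged that no metal or acid would be present to polarise the carbonyl group. It thought the branched carbon beside C4 would make C4 somewhat less electrophilic. These costs should all land on the barrier. The forecaster reasoned that alkyl substitution would stabilise a carbonyl double bond more than the matching alcohol. It argued that moving the double bond from the substituted C4 to the bare C9 would cost energy. It concluded that the step would run uphill.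

What follows is electronic energy at ωB97M-V/def2-TZVP on geometries from B3LYP-D3(BJ)/def2-SVP in the gas phase wherever nothing else is named, with each barrier counted from the separated molecules. The step has a barrier in electronic energy above the separated molecules at ωB97M-V/def2-TZVP//B3LYP-D3(BJ)/def2-SVP in the gas phase that comes to 30.2 kcal/mol. The blind forecast of 46.0 kcal/mol for the barrier in electronic energy above the separated molecules at ωB97M-V/def2-TZVP//B3LYP-D3(BJ)/def2-SVP in the gas phase came out 15.8 kcal/mol too high.

Zero-point motion is the next term, and the step shows a barrier in electronic energy with zero-point energy above the separated molecules at ωB97M-V/def2-TZVP//B3LYP-D3(BJ)/def2-SVP in the gas phase that comes to 28.1 kcal/mol. Thermal terms bring a barrier in enthalpy above the separated molecules at ωB97M-V/def2-TZVP//B3LYP-D3(BJ)/def2-SVP in the gas phase that comes to 26.9 kcal/mol. The free energy comes as a barrier in free energy (harmonic, 1 atm) above the separated molecules at ωB97M-V/def2-TZVP//B3LYP-D3(BJ)/def2-SVP in the gas phase that comes to 40.4 kcal/mol. A separate treatment of the low modes gives a barrier in free energy (low modes after Grimme, 1 atm) above the separated molecules at ωB97M-V/def2-TZVP//B3LYP-D3(BJ)/def2-SVP in the gas phase that comes to 40.7 kcal/mol.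

A free energy for dissolved species refers to a standard state of fixed concentration, whereas the other convention fixes a pressure.

The change of standard state brings a barrier in free energy (harmonic, 1 M) above the separated molecules at ωB97M-V/def2-TZVP//B3LYP-D3(BJ)/def2-SVP in the gas phase that comes to 38.5 kcal/mol. With both changes in place, the step shows a barrier in free energy (low modes after Grimme, 1 M) above the separated molecules at ωB97M-V/def2-TZVP//B3LYP-D3(BJ)/def2-SVP in the gas phase that comes to 38.8 kcal/mol.

Where the step leads is the last matter. The step has a reaction energy in electronic energy between the separate, relaxed molecules of the two sides at ωB97M-V/def2-TZVP//B3LYP-D3(BJ)/def2-SVP in the gas phase that comes to 4.5 kcal/mol. The blind forecast of 6.0 kcal/mol for the reaction energy in electronic energy between the separate, relaxed molecules of the two sides at ωB97M-V/def2-TZVP//B3LYP-D3(BJ)/def2-SVP in the gas phase came out 1.5 kcal/mol too high, which counts as a hit. The path has a reaction energy in electronic energy between the minima at the two ends of the path at ωB97M-V/def2-TZVP//B3LYP-D3(BJ)/def2-SVP in the gas phase that comes to 7.3 kcal/mol. The same path has a reaction energy in electronic energy between the minima at the two ends of the path at B3LYP-D3(BJ)/def2-SVP in the gas phase that comes to 8.0 kcal/mol.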